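What lay before the forecaster were the structures, the bonds that change, the level and the medium. No number from the calculation lay before it.

The step as drawn is `CCC[C:7]1([Se@@:8](C)=[O:1])CC[CH2:6]1>>CCC[C:7]1=[CH:6]CC1.C[Se:8][OH:1]`.

As drawn, from left to right, this step is a selenoxide syn elimination.

What does the drawing itself say? The reactant holds a four-membered ring, and one ring carbon bears a propyl group and a selenium group. That ring carbon is C7. Se8 bears a methyl group and O1, and C6 is the neighbour of C7 in the ring. The H6-C6 bond breaks, the H6-O1 bond forms, and the C7-Se8 bond breaks. C6-C7 rises to a double bond, and Se8-O1 drops to a single bond. Selenium leaves with its methyl group, O1 and H6.

How hard should this step be? The forecaster thought the bond from selenium to a fully substituted carbon would be weakened from the start. It reasoned that the propyl group and the ring carbons would help the new alkene. The forecaster expected the flattening of the ring to work against the step. It judged that these effects would balance at one definite barrier.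

What should the saddle point look like? The forecaster expected the carbon-selenium bond to be lengthened only partway. It expected H6 to sit roughly midway between C6 and O1 with the new oxygen-hydrogen bond partly made. The forecaster pictured the transfer of H6 as coupled to the departure of selenium. It concluded that the transition state would sit centrally between reactant and product.

How high is the climb in the calculation? A word on the energies comes here: energies are given in electronic energy at ωB97M-V/def2-TZVP//B3LYP-D3(BJ)/def2-SVP in the gas phase and a barrier is counted from the reactant at its lowest located minimum, unless something else is named. For the whole step the calculation places a 6.5 kcal/mol reaction energy in electronic energy between the separate, relaxed molecules of the two sides at ωB97M-V/def2-TZVP//B3LYP-D3(BJ)/def2-SVP in the gas phase. The climb to the saddle point comes out as a barrier of 29.3 kcal/mol in electronic energy above the reactant at its lowest located minimum at ωB97M-V/def2-TZVP//B3LYP-D3(BJ)/def2-SVP in the gas phase. The blind forecast of 20.0 kcal/mol for the barrier in electronic energy above the reactant at its lowest located minimum at ωB97M-V/def2-TZVP//B3LYP-D3(BJ)/def2-SVP in the gas phase was 9.3 kcal/mol too low.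

Which distances does the saddle point take up? The bond to selenium comes first. The optimised reactant has a C7-Se8 distance of 2.02 Å at the reactant end of the path, and the saddle point has a C7-Se8 distance of 2.59 Å at the transition state. The forecast of 2.35 Å for C7-Se8 was 0.24 Å too short.

Where does the hydrogen stand? On the carbon side, the optimised structures have an H6-C6 distance of 1.10 Å at the reactant end of the path and an H6-C6 distance of 1.30 Å at the transition state. On the oxygen side, the path ends with an H6-O1 distance of 0.98 Å at the product end of the path, and the saddle point has an H6-O1 distance of 1.31 Å at the transition state. The forecast of 1.35 Å for H6-O1 was 0.04 Å too long, which counts as a hit. The four atoms from H6 to Se8 make an angle H6-C6-C7-Se8 of -3° at the transition state.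

What happens to the charges on the way up? The terms need fixing here: by bond order is meant the Wiberg bond order in the IAO basis, by charge the IAO charge, at B3LYP-D3(BJ)/def2-SVP. Selenium and oxygen come first. The path starts with Se8 with a charge of 1.06 e at the reactant end of the path and O1 with a charge of -0.88 e. The saddle point has Se8 with a charge of 0.65 e at the transition state and O1 with a charge of -0.72 e. The carbon that parts from selenium and the hydrogen in transit come next. The path starts with C7 with a charge of -0.10 e at the reactant end of the path and H6 with a charge of 0.14 e. The saddle point has C7 with a charge of 0.05 e at the transition state and H6 with a charge of 0.23 e. The ring carbon that gives up the hydrogen starts with C6 with a charge of -0.25 e at the reactant end of the path and stands at the saddle point as C6 with a charge of -0.29 e at the transition state.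

How far has each bond come at the saddle point? The three bonds on the drawn list carry an H6-C6 bond order of 0.51, an H6-O1 bond order of 0.38 and a C7-Se8 bond order of 0.38. In the ring there is a C6-C7 bond order of 1.28. H6-O1 stands at 46% of its change in bond order, and H6-C6 stands at 47% of its change in bond order. C7-Se8 stands at 53% of its change in bond order. At the transition state, H6-C6 and H6-O1 are about equally far along, and along the path H6-C6 and H6-O1 change together.

Where, then, does the saddle point lie along the path? The path has a single stage. The three forming and breaking bonds have made 49% of their change in bond order on average at the transition state, with a synchronicity of 0.95 at the transition state. The blind forecast that the transition state would be central holds: the saddle point is central.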